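`O[C@@]12[C:9](C([C@@H](C1)C1=C(C2)CC[C@@H]2[C@](CCC[C@]21C)(CO)C)=O)=[CH2:3].F[C:2](F)F`

A: When the trifluoromethyl radical meets this substrate, how close does C2 stand to C3 in the transition structure, and how high is the barrier there?

B: Draw the step for me.

A: The reaction as drawn: `O[C@@]12[C:9](C([C@@H](C1)C1=C(C2)CC[C@@H]2[C@](CCC[C@]21C)(CO)C)=O)=[CH2:3].F[C:2](F)F>>[C:9]1([CH2:3][C:2](F)(F)F)[C@]2(CC3=C([C@H](C2)C1=O)[C@@]1(CCC[C@@]([C@H]1CC3)(CO)C)C)O`. The drawing shows an addition of a carbon radical to the unsubstituted end of an alkene that bears a carbonyl group.

B: Which bonds change?

A: C3-C2 forms, and C3-C9 becomes single.

B: What sits on the reacting atoms?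

A: C3 is a methylene carbon with two hydrogens. C9 bears the carbonyl carbon on one side and, on the other, a carbon that carries a hydroxyl group. C2 holds three fluorines and the unpaired electron. In the product the unpaired electron sits on C9, next to the carbonyl carbon.

B: Then two questions are open on the geometry. How far apart are C2 and C3 at the transition state, and what has happened to the double bond there?

A: Begin with the reactant, where the computation returns a C3-C9 distance of 1.32 Å at the start of the path.

B: And at the saddle point?

A: The optimised structure shows a C3-C2 separation of 2.49 Å at the saddle, beside C3-C9 of length 1.33 Å at the saddle.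

B: What about the product?

A: There we find C3-C2 measuring 1.52 Å at the path's end, beside C3-C9 of length 1.48 Å in the path's last minimum.

B: Now the energy. How large is the barrier, and where does the step finish?

A: One note on the numbers: gas-phase electronic energy is meant, counted from the complex of both partners. OrbMol v2 (a neural network potential) gave both geometries and energies. The climb comes out as a 1.7 kcal/mol barrier. Just one starting conformer and arrangement of the partners was followed.

B: And the step as a whole?

A: For the whole step the calculation finds a reaction energy that comes to -42.4 kcal/mol between the two end minima. The potential was trained to match ωB97M-V in def2-TZVPD.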